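Read from the structures, the reacting atoms carry their groups as follows. In `C[N+:9](=[CH2:6])[N-:3]C(=O)C(F)(F)F`, N9 bears a methyl group and the formal positive charge, and a drawn double bond joins it to the methylene end C6. Next to it, N3 bears the formal negative charge and the trifluoroacetyl group. In `FC(F)[C:8]#[CH:7]`, the difluoromethyl group sits on C8 of the triple bond, and C7 carries a hydrogen atom. The whole change is drawn as `C[N+:9](=[CH2:6])[N-:3]C(=O)C(F)(F)F.FC(F)[C:8]#[CH:7]>>C[N:9]1[CH2:6][CH:7]=[C:8](C(F)F)[N:3]1C(=O)C(F)(F)F`. Two bonds form, C6-C7 and N3-C8, and they close a five-membered ring that also holds N9. C6-N9 drops to a single bond. C7-C8, triple on the left, is drawn double on the right.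

The step drawn here, read from left to right, is a 1,3-dipolar cycloaddition of an azomethine imine to an alkyne.

The saddle point of this step and the minima on both sides were optimised at B3LYP-D3(BJ)/def2-SVP in the gas phase, and each other level here is a single point on those geometries. How high does the barrier stand at the geometry's own level? What do the other levels give for this same saddle point?

Unless something else is named, an energy here is an electronic energy at B3LYP-D3(BJ)/def2-SVP in the gas phase and a barrier is counted from the separated molecules. For the step as optimised, the calculation gives a barrier that comes to 7.0 kcal/mol above the separated molecules, in electronic energy at B3LYP-D3(BJ)/def2-SVP in the gas phase. Taking the dispersion term away and leaving the basis set in place gives a barrier that comes to 15.2 kcal/mol above the separated molecules, in electronic energy at B3LYP/def2-SVP//B3LYP-D3(BJ)/def2-SVP in the gas phase. Keeping the dispersion term and changing the basis set yields a barrier that comes to 11.7 kcal/mol above the separated molecules, in electronic energy at B3LYP-D3(BJ)/def2-TZVP//B3LYP-D3(BJ)/def2-SVP in the gas phase. The remaining level changes functional and basis set alike and arrives at a barrier that comes to 12.6 kcal/mol above the separated molecules, in electronic energy at ωB97X-D/6-311+G(d,p)//B3LYP-D3(BJ)/def2-SVP in the gas phase.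

The two ends of the step can be read in the same order. Reactants and product are separated by a -65.4 kcal/mol reaction energy between the separate, relaxed molecules of the two sides, in electronic energy at B3LYP-D3(BJ)/def2-SVP in the gas phase. With the dispersion term taken away, the step has a -57.7 kcal/mol reaction energy between the separate, relaxed molecules of the two sides, in electronic energy at B3LYP/def2-SVP//B3LYP-D3(BJ)/def2-SVP in the gas phase. The changed basis set gives a -55.3 kcal/mol reaction energy between the separate, relaxed molecules of the two sides, in electronic energy at B3LYP-D3(BJ)/def2-TZVP//B3LYP-D3(BJ)/def2-SVP in the gas phase. The remaining level assigns the step a -63.5 kcal/mol reaction energy between the separate, relaxed molecules of the two sides, in electronic energy at ωB97X-D/6-311+G(d,p)//B3LYP-D3(BJ)/def2-SVP in the gas phase.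

How far does each level stand from the geometry's own for the barrier? Beginning with the dispersion term, at B3LYP-D3(BJ)/def2-SVP, in electronic energy, the D3(BJ) dispersion term lowers the barrier, counted from the separated molecules, by 8.2 kcal/mol. Turning to the basis set, set against B3LYP-D3(BJ)/def2-SVP, B3LYP-D3(BJ)/def2-TZVP//B3LYP-D3(BJ)/def2-SVP raises the barrier, counted from the separated molecules, by 4.7 kcal/mol; both barriers are in electronic energy in the gas phase. For the remaining level, set against B3LYP-D3(BJ)/def2-SVP, ωB97X-D/6-311+G(d,p)//B3LYP-D3(BJ)/def2-SVP raises the barrier, counted from the separated molecules, by 5.6 kcal/mol; both barriers are in electronic energy in the gas phase.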